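The exam question is this: in which two ways can the diazo compound `COC(=O)[C:3](S(C)(=O)=O)=[N+:9]=[N-:5]` add across the bromoalkyne `C[C:4]#[C:2]Br`, and what does the calculation say about the two ways?

Start with what the two paths share. Each begins from the same two molecules and each ends in a ring of five atoms: C3, N9 and N5 from the diazo compound, C2 and C4 from the alkyne. Two bonds form on each path, one at C3 and one at N5, and both reach the alkyne carbons. C3-N9 drops to a single bond on both paths, and C2-C4 goes from the triple bond of the alkyne to the double bond of the ring. N9 and N5 stand side by side in each product, drawn doubly bonded. The ester group and the methylsulfonyl group stay on C3, which becomes a ring carbon with four single bonds. The bromine stays on C2 and the methyl group stays on C4.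

The fork lies in which alkyne carbon meets which end of the diazo unit. The bromo-bearing carbon at carbon path is `COC(=O)[C:3](S(C)(=O)=O)=[N+:9]=[N-:5].C[C:4]#[C:2]Br>>COC(=O)[C@:3]1(S(C)(=O)=O)[N:9]=[N:5][C:4](C)=[C:2]1Br`. Here C3-C2 and N5-C4 form, so the bromine ends up on the ring carbon joined to C3 and the methyl group on the ring carbon joined to N5. The bromo-bearing carbon at nitrogen path is `COC(=O)[C:3](S(C)(=O)=O)=[N+:9]=[N-:5].C[C:4]#[C:2]Br>>COC(=O)[C@@:3]1(S(C)(=O)=O)[N:9]=[N:5][C:2](Br)=[C:4]1C`. Here C3-C4 and N5-C2 form, so the two substituents have changed places, and the bromine-bearing ring carbon is joined to N5.

Throughout, the charges are IAO charges and the bond orders are of Wiberg's kind, in the IAO basis, at B3LYP-D3(BJ)/def2-SVP. Three things are open. How far have the new bonds come at each transition state? How high is each barrier? Can the two paths be told apart?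

In both transition states the reacting atoms form a ring of five atoms, and the carbonyl group on C3 is s-trans. The optimised structure for the bromine carbon meeting C3 has C3-C2 at 2.30 Å and N5-C4 at 2.21 Å at the transition state of the bromo-bearing carbon at carbon path. The saddle point for the methyl-bearing carbon meeting C3 shows C3-C4 at 2.36 Å and N5-C2 at 2.17 Å at the transition state of the bromo-bearing carbon at nitrogen path.

Now the energies, for which the level is ωB97M-V/def2-TZVP//B3LYP-D3(BJ)/def2-SVP in the gas phase, the energies are given in electronic energy and a barrier is counted from the separated molecules, unless something else is named. For the heights of the two saddle points, the barrier in electronic energy above the separated molecules at ωB97M-V/def2-TZVP//B3LYP-D3(BJ)/def2-SVP in the gas phase on the bromo-bearing carbon at carbon path, 23.0 kcal/mol, and that on the bromo-bearing carbon at nitrogen path, 22.1 kcal/mol, are about the same. Set side by side, the barrier in electronic energy above the separated molecules at ωB97M-V/def2-TZVP//B3LYP-D3(BJ)/def2-SVP in the gas phase of the bromo-bearing carbon at nitrogen path and that of the bromo-bearing carbon at carbon path lie 0.9 kcal/mol apart, which counts as about the same. As the verdict, the bromo-bearing carbon at nitrogen path and the bromo-bearing carbon at carbon path lie too close to name a winner.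

What, then, sets the two transition states apart? Take the two new bonds on each path, and ask which has come further. In the calculation, C3-C2 and N5-C4 are about equally far along at the transition state of the bromo-bearing carbon at carbon path. Likewise, at the transition state of the bromo-bearing carbon at nitrogen path, N5-C2 and C3-C4 are about equally far along. And where on the path does each saddle point stand? Here the transition state is early in both paths.

What about the charges? For the diazo carbon, the charge on C3 at the transition state of the bromo-bearing carbon at nitrogen path, -0.29 e, is more negative than that at the transition state of the bromo-bearing carbon at carbon path, -0.26 e. The alkyne carbons carry -0.23 e on C2 at the transition state of the bromo-bearing carbon at carbon path and -0.03 e on C4. The same two atoms carry -0.21 e on C2 at the transition state of the bromo-bearing carbon at nitrogen path and -0.02 e on C4. The remaining reacting atom has -0.02 e on N5 at the transition state of the bromo-bearing carbon at carbon path, set beside 0.00 e on N5 at the transition state of the bromo-bearing carbon at nitrogen path.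

Next come the two ring products, where the reaction energy in electronic energy between the separate, relaxed molecules of the two sides at ωB97M-V/def2-TZVP//B3LYP-D3(BJ)/def2-SVP in the gas phase on the bromo-bearing carbon at carbon path, -50.9 kcal/mol, is higher than that on the bromo-bearing carbon at nitrogen path, -52.0 kcal/mol. The last comparison takes the two barriers with the method of the geometries: the barrier in electronic energy above the separated molecules at B3LYP-D3(BJ)/def2-SVP in the gas phase on the bromo-bearing carbon at carbon path, 16.6 kcal/mol, and that on the bromo-bearing carbon at nitrogen path, 15.7 kcal/mol, are about the same.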